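`CC(=O)N(C)[C:2]1=[C:4](C(F)(F)F)[N:6](C)[C:3](=[O:7])[C:8]1=O>>CC(=O)N(C)[C:2](/[C:4](C(F)(F)F)=[N:6]/C)=[C:8]=O.[C-:3]#[O+:7]`

`C[N:6]1[C:3](=[O:7])[C:8](=O)[C:2](Oc2ccccc2)=[C:4]1C(F)(F)F>>C/[N:6]=[C:4](\C(F)(F)F)[C:2](Oc1ccccc1)=[C:8]=O.[C-:3]#[O+:7]`

One class holds both reactions shown: taken from left to right as drawn, either one is a loss of carbon monoxide from a pyrrole-2,3-dione to an imidoylketene.

Both the acetyl(methyl)amino member and the phenoxy member start from a five-membered ring with two adjacent carbonyl groups, and both end in two separate molecules. The ring runs through C2, C4, N6, C3 and C8 and closes back on C2; a trifluoromethyl group stands on C4, a methyl group on N6, and O7 on C3. The right-hand side of each reaction holds an open chain, with N6 as an imine nitrogen and C8 as the central carbon of a ketene end, beside carbon monoxide made of C3 and O7. Two bonds are gone, N6-C3 and C3-C8, and these cut C3 and O7 out of the ring. Of the bonds that remain, N6-C4 rises to a double bond, C8-C2 rises to a double bond, C2-C4 drops to a single bond, and C3-O7 rises to the triple bond of carbon monoxide. The one group changed is the group on C2: acetyl(methyl)amino, bound through its nitrogen, in the acetyl(methyl)amino member, and phenoxy, bound through its oxygen, in the phenoxy member. On both sides of each reaction it stands on C2, an atom whose own bonds change, and C2 is bonded to C8, an end of the broken C3-C8.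

Both reaction energies are defined alike: the difference between the separate, relaxed molecules of the two sides, with the left-hand side subtracted; lower means further towards the negative; at 1.0 kcal/mol or less apart, two reaction energies are too close to call; the four numbers rest on the structures optimised in the gas phase; only the medium changes; the reaction energies stay electronic and at B3LYP-D3(BJ)/def2-SVP.

In the gas phase the reaction energy of the acetyl(methyl)amino member is 39.7 kcal/mol and that of the phenoxy member 44.3 kcal/mol; the two differ by 4.6 kcal/mol, with the acetyl(methyl)amino member the lower.

The acetyl(methyl)amino member's reaction energy in a conductor-like polarizable continuum model of acetonitrile amounts to 42.7 kcal/mol, the phenoxy member's to 47.1 kcal/mol; the two differ by 4.4 kcal/mol, with the acetyl(methyl)amino member the lower.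

Run the phenoxy member's reaction forwards and the acetyl(methyl)amino member's backwards, on paper: the energy of that exchange is the phenoxy member's reaction energy less the acetyl(methyl)amino member's.

The acetyl(methyl)amino member's reaction energy shifts by +3.0 kcal/mol between the gas phase and the conductor-like model of acetonitrile; the phenoxy member's shifts by +2.8 kcal/mol; the difference reads +4.6 kcal/mol in the gas phase and +4.4 kcal/mol in the conductor-like model of acetonitrile and so changes by 0.2 kcal/mol.

For this class the count runs over 202 pairs, which draw on 139 reactions: signs aside, the median is 4.5 kcal/mol for a reaction energy's shift and 0.7 kcal/mol for a difference's change, and 1.6 kcal/mol bounds the change in eight pairs out of ten; for the 150 pairs that can be ranked in the gas phase, the ranking in the conductor-like model of acetonitrile is the same in 135, reversed in none and too close to call in 15; this pair was itself counted.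

If a further pair from the class is to be judged, estimate the difference in the conductor-like model of acetonitrile by the one in the gas phase; eight times out of ten the two lie within 1.6 kcal/mol; of the 150 ranked pairs the ranking survives in 135; the 0.7 kcal/mol of a difference compares with 4.5 kcal/mol for a reaction energy on its own: at least double; agreement between the two settings is counted; the accuracy of the continuum model is a separate matter.

This pair: a change of 0.2 kcal/mol in the difference, within the 1.6 kcal/mol that covers eight pairs in ten; and the acetyl(methyl)amino member keeps the lower reaction energy from the gas phase to the conductor-like model of acetonitrile.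

How often such an estimate holds was counted on some computed cases of the class; for further cases it may hold less often.

The gas-phase reaction energies are better taken from ωB97M-V/def2-TZVP, which on the same geometries gives +30.1 kcal/mol for the acetyl(methyl)amino member and +34.3 kcal/mol for the phenoxy member.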